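`FC(F)(F)[C:2]([CH:7]=[CH2:1])=[CH2:3].CCC(=O)/[CH:9]=[CH:4]\C`

What do people mean when they quote "the barrier" of this step?

Look at the ring of six reacting atoms, C1, C7, C2, C3, C9 and C4, in this reaction: `FC(F)(F)[C:2]([CH:7]=[CH2:1])=[CH2:3].CCC(=O)/[CH:9]=[CH:4]\C>>CCC(=O)[C@@H:9]1[CH2:3][C:2](C(F)(F)F)=[CH:7][CH2:1][C@@H:4]1C`. The step drawn here, read from left to right, is a Diels-Alder reaction. In `[CH2:1]=[CH:7][C:2](=[CH2:3])C(F)(F)F` the trifluoromethyl group stands on C2, and C1 and C3 are the two carbon ends of the chain. In `C/[CH:4]=[CH:9]\C(=O)CC` the double bond runs between C4 and C9, with the propanoyl group on C9 and a methyl group on C4. Two bonds form: C1-C4 and C3-C9. Drawn on the product side, C4-C9, C1-C7 and C2-C3 are single bonds, and C7-C2 has become the double bond of the new ring. The transition state in question is exo, with the propanoyl carbonyl group s-cis to the reacting C4-C9 double bond.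

One saddle point, then, and three questions about it. How high is it? From which starting point is that height counted? What becomes of the number on the same structures at another level of theory?

We need a convention before any energy: unless something else is named, barriers are counted from the separated molecules and given in electronic energy, in the gas phase, at ωB97M-V/def2-TZVP//B3LYP-D3(BJ)/def2-SVP. On that footing the calculation gives a barrier of 17.2 kcal/mol in electronic energy above the separated molecules at ωB97M-V/def2-TZVP//B3LYP-D3(BJ)/def2-SVP in the gas phase.

Now the starting point. The path also has a minimum at its reactant end, the complex of the two partners. The same saddle point carries a barrier of 22.5 kcal/mol in electronic energy above the complex of the two partners at ωB97M-V/def2-TZVP//B3LYP-D3(BJ)/def2-SVP in the gas phase. Both figures describe one structure, and each has its own zero.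

The distance between the two zeros can also be read at the level of the geometry itself. Counted from the complex of the two partners the barrier in electronic energy at B3LYP-D3(BJ)/def2-SVP in the gas phase is 6.9 kcal/mol higher than counted from the separated molecules. Keep basis-set superposition in mind: with a double-zeta basis, partners that sit close use each other's basis functions, so the complex and the saddle point both come out a few kcal/mol too low relative to the separated molecules.

Next, keep the structures and change only the way their energies are evaluated. Level after level on the same structures (the saddle point and the minima on both sides, from B3LYP-D3(BJ)/def2-SVP), the barrier in electronic energy above the separated molecules in the gas phase reads 11.2 kcal/mol at B3LYP-D3(BJ)/def2-SVP, 14.8 kcal/mol at M06-2X/6-311+G(d,p), 13.8 kcal/mol at M06-2X/6-31G(d), 15.2 kcal/mol at ωB97X-D/def2-SVP and 17.2 kcal/mol at ωB97M-V/def2-TZVP.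

Each shift starts from the level of the geometry. For one pair, in electronic energy in the gas phase, the change from B3LYP-D3(BJ)/def2-SVP to M06-2X/6-31G(d)//B3LYP-D3(BJ)/def2-SVP raises the barrier, counted from the separated molecules, by 2.6 kcal/mol. For another, in electronic energy in the gas phase, the change from B3LYP-D3(BJ)/def2-SVP to M06-2X/6-311+G(d,p)//B3LYP-D3(BJ)/def2-SVP raises the barrier, counted from the separated molecules, by 3.6 kcal/mol. For a third, in electronic energy in the gas phase, the change from B3LYP-D3(BJ)/def2-SVP to ωB97X-D/def2-SVP//B3LYP-D3(BJ)/def2-SVP raises the barrier, counted from the separated molecules, by 4.0 kcal/mol.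

Where does the step lead, once both new bonds stand in the ring? The calculation finds a reaction energy that comes to -40.0 kcal/mol in electronic energy between the minima at the two ends of the path at B3LYP-D3(BJ)/def2-SVP in the gas phase. The step also shows a reaction energy that comes to -43.2 kcal/mol in electronic energy between the minima at the two ends of the path at ωB97M-V/def2-TZVP//B3LYP-D3(BJ)/def2-SVP in the gas phase.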